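The forecaster could see the two drawn structures, the bonds that change, the chair shape of the ring of six reacting atoms, and the level and medium of the calculation; it could see no energy, no length and no bond order. The reactant is `c1ccc(C/[CH:6]=[CH:5]/[CH2:7][O:2][CH:9]=[CH2:4])cc1`, and the product is `c1ccc(C[C@H:6]([CH2:4][CH:9]=[O:2])[CH:5]=[CH2:7])cc1`. In the reactant, O2 links the methylene carbon C7 to the vinyl carbon C9, and C9 is doubly bonded to the terminal carbon C4. On the other side, C7 is joined to C5, and C5 is doubly bonded to C6, which carries the benzyl group. The chain C4, C9, O2, C7, C5, C6 has six members, and its two ends are C4 and C6. In the product C4-C6 is a new bond and O2-C7 is lost. C9-O2 rises to a double bond, which gives an aldehyde, and C7-C5 rises to a double bond, which gives a terminal vinyl group. C4-C9 drops to a single bond, and C5-C6 drops to a single bond. C6 becomes a stereocentre that bears the benzyl group, the vinyl group and the methylene carbon C4.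

From these structures the forecaster reasoned that six electrons would reorganise at once in the ring, and it expected no charged intermediate. The forecaster thought that the benzyl group on C6 would act as a plain alkyl-type substituent, since the phenyl ring was thought to be one carbon removed from the reacting atoms. It reasoned that such a group at the terminus of the new bond would raise the barrier somewhat above that of the unsubstituted ether, and that it would offer no electronic help. The forecaster judged that the trans double bond would let the benzyl group take a pseudo-equatorial place in the chair, so the added cost was expected to stay limited. For the geometry, the forecaster pictured both partial bonds as long, and it expected the carbon-carbon contact to be the longer of the two. It thought that the substituent on C6 would lengthen that contact further. The forecaster concluded that the electronic reorganisation would stand roughly midway, so the transition state was expected to be central.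

The geometry comes next. The optimised saddle point has a single imaginary frequency of 438i cm-1, and the path runs in one stage. The carbon-carbon contact in this structure shows a C4-C6 distance of 2.36 Å at the transition state, against a C4-C6 distance of 1.54 Å at the product end of the path. On this length, the blind forecast of 2.30 Å for C4-C6 at the transition state came out 0.06 Å too short, which counts as a hit. The carbon-oxygen bond starts from an O2-C7 distance of 1.43 Å at the reactant end of the path and reaches an O2-C7 distance of 1.94 Å at the transition state. The forecast of 1.95 Å for O2-C7 came out 0.01 Å too long, which counts as a hit.

The energy question follows. For what comes next, energies are given in electronic energy at ωB97M-V/def2-TZVP//B3LYP-D3(BJ)/def2-SVP in the gas phase, unless something else is named, and a barrier is counted from the minimum at the reactant end of the path. The calculation finds a barrier in electronic energy above the minimum at the reactant end of the path at ωB97M-V/def2-TZVP//B3LYP-D3(BJ)/def2-SVP in the gas phase that comes to 32.1 kcal/mol. Regarding this height, the blind forecast of 28.5 kcal/mol for the barrier in electronic energy above the minimum at the reactant end of the path at ωB97M-V/def2-TZVP//B3LYP-D3(BJ)/def2-SVP in the gas phase came out 3.6 kcal/mol too low. The step as a whole has a -17.2 kcal/mol reaction energy in electronic energy between the minima at the two ends of the path at ωB97M-V/def2-TZVP//B3LYP-D3(BJ)/def2-SVP in the gas phase.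

What remains is how far the bonds have come at the saddle point. In what follows, by bond order is meant the Wiberg bond order in the IAO basis, by charge the IAO charge, at B3LYP-D3(BJ)/def2-SVP. The two partial bonds of the ring appear as C4-C6 with a bond order of 0.31 at the transition state and O2-C7 with a bond order of 0.42. The four bonds that only change their order appear as C9-O2 with a bond order of 1.40 and C7-C5 with a bond order of 1.41, then as C4-C9 with a bond order of 1.52 and C5-C6 with a bond order of 1.50. Expressed as progress, C4-C6 has covered 31% of the way to its product bond order, and O2-C7 has covered 55% of the way to its product bond order. The two forming and breaking bonds have made 43% of their change in bond order on average. As to the place of the saddle point along the path, the blind forecast that the transition state would be central holds: the transition state is central.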